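What could the forecaster see? The structures alone, with the step drawn as `[Cl-:4].CCC[CH2:3][N+:1](C)(C)C>>CCC[CH2:3][Cl:4].C[N:1](C)C`. As drawn, from left to right, this step is a bimolecular nucleophilic substitution at an onium salt by an anion. Partner A is `[Cl-:4]`, which bears Cl4, and partner B is `CCC[CH2:3][N+:1](C)(C)C`, which bears N1 and C3. In partner B, N1 carries three methyl groups and a positive formal charge, and C3 is the methylene end of an unbranched chain of four carbons. Cl4-C3 forms and C3-N1 breaks, which leaves both products neutral. The drawing holds no energy, no length and no position of the saddle point along the path.

From these structures the forecaster reasoned toward a barrier, two lengths and a position. The forecaster judged chloride a modest nucleophile and the ammonium group a decent leaving group. The forecaster argued that the strength of the carbon-nitrogen bond should weigh against the step. The unbranched chain should leave a clean approach to C3. The forecaster reasoned that the medium would stabilise the separated ion pair over the charge-dispersed transition state and would slow the step. It concluded that the barrier should stand above that of a halide exchange at a primary carbon and stop short of extreme. For the geometry, the forecaster expected C3-N1 to stretch on its way to the saddle point. It mistook chloride, which is usually classed as hard or borderline, for a large soft nucleophile, and pictured it forming its bond late. Cl4-C3 was expected to stay long at the transition state for that reason. The forecaster weighed the nucleophile against the leaving group and concluded that the transition state should be central.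

A sceptic starts with the shape of the path: how many stages must be reckoned with? The path runs in one stage. Then comes the height of the climb, and that question needs a convention. What follows is free energy (harmonic, 1 M) at ωB97M-V/def2-TZVP on geometries from B3LYP-D3(BJ)/ma-def2-SVP (with p functions on hydrogen) in a conductor-like polarizable continuum model of acetonitrile, with each barrier counted from the complex of the two partners, wherever nothing else is named; the geometries were optimised in that medium too. Does the answer hang on the choice of functional? One set of structures, the saddle point and the minima on both sides as optimised at B3LYP-D3(BJ)/ma-def2-SVP (with p functions on hydrogen), gives a barrier in free energy (harmonic, 1 M) above the complex of the two partners in a conductor-like polarizable continuum model of acetonitrile of 32.8 kcal/mol at B3LYP-D3(BJ)/ma-def2-SVP (with p functions on hydrogen), 28.9 kcal/mol at B3LYP-D3(BJ)/def2-TZVP, 32.0 kcal/mol at PBE0-D3(BJ)/def2-TZVP, 35.5 kcal/mol at ωB97X-D/def2-TZVP and 33.9 kcal/mol at ωB97M-V/def2-TZVP. The blind forecast of 27.0 kcal/mol for the barrier in free energy (harmonic, 1 M) above the complex of the two partners at ωB97M-V/def2-TZVP//B3LYP-D3(BJ)/ma-def2-SVP (with p functions on hydrogen) in a conductor-like polarizable continuum model of acetonitrile came out 6.9 kcal/mol too low. What does the step cost from end to end? The calculation arrives at a reaction energy of 14.3 kcal/mol at ωB97M-V/def2-TZVP//B3LYP-D3(BJ)/ma-def2-SVP (with p functions on hydrogen) in a conductor-like polarizable continuum model of acetonitrile, in free energy (harmonic, 1 M), between the minima at the two ends of the path.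

Next, the breaking bond: how long is it at each point that matters? The calculation has C3-N1 measuring 1.53 Å at the reactant end of the path and C3-N1 measuring 2.34 Å at the transition state. The forecast of 2.15 Å for C3-N1 came out 0.19 Å too short. And the forming bond? The optimised structures give Cl4-C3 measuring 1.85 Å at the product end of the path and Cl4-C3 measuring 2.30 Å at the transition state. The forecast of 2.40 Å for Cl4-C3 came out 0.10 Å too long, which counts as a hit.

Lengths alone leave open what the electrons are doing. Which pairing of frontier orbitals lies nearer? The gap from the HOMO of partner A to the LUMO of partner B at B3LYP-D3(BJ)/ma-def2-SVP (with p functions on hydrogen), 6.8 eV, is smaller than the gap from the HOMO of partner B to the LUMO of partner A at B3LYP-D3(BJ)/ma-def2-SVP (with p functions on hydrogen), 10.3 eV. How much charge has moved by the saddle point? That question needs definitions as well. Charges are IAO charges and bond orders are Wiberg bond orders in the IAO basis, at B3LYP-D3(BJ)/ma-def2-SVP (with p functions on hydrogen). Chloride's atom goes from -0.99 e on Cl4 at the reactant end of the path to -0.61 e on Cl4 at the transition state. The departing nitrogen goes from 0.08 e on N1 at the reactant end of the path to -0.16 e on N1 at the transition state. Counted by partners, partner A has given up 0.39 e of charge at the transition state.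

One question remains: where on the path does the saddle point stand? Its structure shows Cl4-C3 with a bond order of 0.50 at the transition state and C3-N1 with a bond order of 0.26. Measured against the two ends of the path, Cl4-C3 stands at 53% of its change in bond order, and C3-N1 stands at 72% of its change in bond order. The two forming and breaking bonds have made 63% of their change in bond order on average. The blind forecast that the transition state would be central does not hold: the saddle point is late.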